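The question asks how high the barrier of one hydrogen shift is, and how that height reads when the same saddle point is quoted in different kinds of energy.

Drawn as `CC[C:2]#[N+:9][CH-:1]/[CH:5]=[C:8](/C)[CH3:6]>>CC/[CH:2]=[N:9]/[CH:1]=[CH:5]\[C:8](C)=[CH2:6]`, the reactant has an ethyl group on the nitrile carbon C2, which is bound to the positively charged nitrogen N9. N9 is joined to the negatively charged carbon C1, and C1 carries the vinyl group C5 and C8. C8, the far carbon of that vinyl group, bears two methyl groups, and one of them is C6, which holds H6. The step drawn here, read from left to right, is a [1,6] shift of hydrogen from a methyl group, cis to the dipole on the far carbon of the vinyl group, to the nitrile carbon of a C-vinyl nitrile ylide, giving a 2-azatriene.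

H6-C6 breaks and H6-C2 forms. In the drawing, C6-C8 rises to a double bond, C8-C5 drops to a single bond, C5-C1 gains double-bond character and C2-N9 drops from a triple to a double bond.

How high is the saddle point in bare electronic energy? Which way does each further kind of energy move that height? Does the standard state of a free energy touch it? And where does the step end?

For the height itself a convention is needed: unless something else is named, barriers are counted from the reactant at its lowest located minimum and given in electronic energy, in the gas phase, at ωB97M-V/def2-TZVP//B3LYP-D3(BJ)/def2-SVP. On that footing the step has a barrier of 15.8 kcal/mol at ωB97M-V/def2-TZVP//B3LYP-D3(BJ)/def2-SVP in the gas phase, in electronic energy, above the reactant at its lowest located minimum.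

The zero-point term is the next thing to include. The step then has a barrier of 13.5 kcal/mol at ωB97M-V/def2-TZVP//B3LYP-D3(BJ)/def2-SVP in the gas phase, in electronic energy with zero-point energy, above the reactant at its lowest located minimum. The barrier, counted from the reactant at its lowest located minimum, falls by 2.3 kcal/mol when electronic energy with zero-point energy takes the place of electronic energy at B3LYP-D3(BJ)/def2-SVP in the gas phase.

Thermal terms lead on to enthalpy, and here the calculation has a barrier of 12.7 kcal/mol at ωB97M-V/def2-TZVP//B3LYP-D3(BJ)/def2-SVP in the gas phase, in enthalpy, above the reactant at its lowest located minimum. The barrier, counted from the reactant at its lowest located minimum, falls by 3.1 kcal/mol when enthalpy takes the place of electronic energy at B3LYP-D3(BJ)/def2-SVP in the gas phase.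

Free energy comes next, first with every mode treated alike, as a barrier of 14.9 kcal/mol at ωB97M-V/def2-TZVP//B3LYP-D3(BJ)/def2-SVP in the gas phase, in free energy (harmonic, 1 atm), above the reactant at its lowest located minimum. The barrier, counted from the reactant at its lowest located minimum, moves by 0.9 kcal/mol when free energy (harmonic, 1 atm) takes the place of electronic energy at B3LYP-D3(BJ)/def2-SVP in the gas phase: the two values count as about the same.

The treatment of the low modes is a further choice, and it brings a barrier of 14.5 kcal/mol at ωB97M-V/def2-TZVP//B3LYP-D3(BJ)/def2-SVP in the gas phase, in free energy (low modes after Grimme, 1 atm), above the reactant at its lowest located minimum. The barrier, counted from the reactant at its lowest located minimum, falls by 1.3 kcal/mol when free energy (low modes after Grimme, 1 atm) takes the place of electronic energy at B3LYP-D3(BJ)/def2-SVP in the gas phase.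

The standard state of a free energy for dissolved species is the fixed concentration to which each species is referred. On the molar reference the harmonic treatment gives a barrier of 14.9 kcal/mol at ωB97M-V/def2-TZVP//B3LYP-D3(BJ)/def2-SVP in the gas phase, in free energy (harmonic, 1 M), above the reactant at its lowest located minimum. The low-mode treatment on that same reference gives a barrier of 14.5 kcal/mol at ωB97M-V/def2-TZVP//B3LYP-D3(BJ)/def2-SVP in the gas phase, in free energy (low modes after Grimme, 1 M), above the reactant at its lowest located minimum.

What remains is where the step leads. The path has a reaction energy of -17.5 kcal/mol at B3LYP-D3(BJ)/def2-SVP in the gas phase, in electronic energy, between the minima at the two ends of the path. The step has a reaction energy of -23.8 kcal/mol at ωB97M-V/def2-TZVP//B3LYP-D3(BJ)/def2-SVP in the gas phase, in electronic energy, between the minima at the two ends of the path.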